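How high is the barrier when the substrate meets the cyclohexyl nitrile oxide, and how far apart are the reacting atoms at the saddle point?

Start with the drawn structures: `N1=C(C[C@@H](c2ccc(cc2)Cl)N1C(=S)N)c1sc(NC[CH:7]=[CH2:8])nc1C.C1CC(CCC1)[C:1]#[N+:9][O-:5]>>[CH2:8]1[C:1](=[N:9][O:5][C@H:7]1CNc1sc(C2=NN([C@H](c3ccc(cc3)Cl)C2)C(=S)N)c(n1)C)C1CCCCC1`. On the left, the substrate carries a terminal alkene made of C7 and C8. A methylene group links C7 to an amine nitrogen on a thiazole ring. That ring also bears a methyl group and a pyrazoline ring, and the pyrazoline carries a thiourea group and a chlorophenyl group. In the cyclohexyl nitrile oxide, C1 bears the cyclohexyl ring and is triple-bonded to N9, which is formally positive. N9 is joined to O5, which is formally negative. The product on the right holds a new five-membered ring. The new bonds are C8-C1 and C7-O5. The reaction is a cycloaddition of a nitrile oxide to a terminal alkene.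

The forecaster had the structures, the changing bonds, the method and what was asked, and no number. The forecaster judged the alkene neither strongly activated nor strongly deactivated. The forecaster thought that bending the linear nitrile oxide unit would cost moderate energy. It reasoned that the large substrate could bind O5 through contacts from its thiourea or amine hydrogens. That binding should be partly lost at the transition state, and the forecaster expected the barrier to be raised by the loss. The forecaster reasoned that C8-C1 would run ahead of C7-O5 in the transition structure. It argued that C8 would be easy to reach and that C1 would carry the main frontier orbital interaction. The forecaster expected C7-O5 to be the longer of the two, since the oxygen end should close later at the substituted carbon C7.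

Structures and energies stem from a neural network potential, OrbMol v2. The potential imitates ωB97M-V with def2-TZVPD. Geometries and energies both include a correction from a small network trained on like steps at the potential's target DFT level. Gas-phase electronic energy is meant, measured from the complex of the two partners.

So how high is it? The computation gives a barrier that comes to 19.9 kcal/mol. The blind guess of 16.0 kcal/mol for the barrier proved 3.9 kcal/mol too low. Next comes an energy change of -39.7 kcal/mol from the first minimum to the last. Just one starting conformer and arrangement of the partners was followed.

Now the structure at the transition state. GFN2-xTB supplied both the charges and the Wiberg bond orders. Inside the two partners, the saddle point shows a C8-C7 bond order of 1.68 in the transition structure, next to a C1-N9 bond order of 2.11 and an N9-O5 bond order of 1.34. As for the partners as wholes, the substrate has given up electron density at the saddle point, and the cyclohexyl nitrile oxide has taken up electron density at the saddle point.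

Take the carbon-carbon bond. The product has C8-C1 of length 1.50 Å at the product end. The computed saddle point shows C8-C1 of length 2.13 Å at the saddle, with a C8-C1 bond order of 0.28. The forecast of 2.25 Å for C8-C1 came out 0.12 Å too long.

On the oxygen side, the product has C7-O5 at 1.45 Å at the product end of the path. The saddle point holds a C7-O5 distance of 2.32 Å in the transition state, with a C7-O5 bond order of 0.19. The forecast of 2.42 Å for C7-O5 came out 0.10 Å too long. A hydrogen bond that is not drawn joins a hydrogen on nitrogen of the substrate to O5 at the start and at the transition state.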